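How high is the barrier of this step, and which of its many numbers should I quote?

Start with the groups on the reacting atoms in `CC(C)/[CH:4]=[S+:1]/[O-:3].C[C:2](C1CC1)=[CH2:8]>>CC(C)[C@@H:4]1[S:1][O:3][CH2:8][C@@:2]1(C)C1CC1`. C4 bears a hydrogen and an isopropyl group and is doubly bonded to S1, which carries a formal positive charge. S1 also bears O3, which carries a formal negative charge. On the alkene, C2 bears a methyl group and a cyclopropyl group, while C8 is a bare methylene end.

The step drawn here, read from left to right, is a 1,3-dipolar cycloaddition of a sulfine (a thiocarbonyl oxide) to an alkene.

C4-C2 and O3-C8 are the new bonds. C4-S1 drops to a single bond, and so does C2-C8. The product holds a ring of five atoms: C4, S1, O3, C8 and C2.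

The forecaster reasoned that the sulfine would be a stabilized dipole and that the unactivated alkene would lie across a wide orbital gap from it. It expected a further cost at the forming C4-C2 bond, since C2 would become a quaternary centre next to the isopropyl group on C4. For the overall energy, the forecaster reasoned that trading two pi bonds for two sigma bonds should release energy. It thought that the weak carbon-sulfur pi bond and the weak sulfur-oxygen bond in the ring would temper that gain, but it was mistaken about the pi bond: that bond is lost in the step, so its weakness adds to the gain.

Now for numbers, beginning with the convention: barriers are counted from the separated molecules; unless something else is named they are given in electronic energy, in the gas phase, at ωB97M-V/def2-TZVP//B3LYP-D3(BJ)/def2-SVP. The calculation gives a 23.5 kcal/mol barrier in electronic energy above the separated molecules at ωB97M-V/def2-TZVP//B3LYP-D3(BJ)/def2-SVP in the gas phase.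

The blind forecast of 23.0 kcal/mol for the barrier in electronic energy above the separated molecules at ωB97M-V/def2-TZVP//B3LYP-D3(BJ)/def2-SVP in the gas phase came out 0.5 kcal/mol too low, which counts as a hit.

From this bare figure we walk through the kinds of energy, and the first stop is a 25.0 kcal/mol barrier in electronic energy with zero-point energy above the separated molecules at ωB97M-V/def2-TZVP//B3LYP-D3(BJ)/def2-SVP in the gas phase.

The enthalpy of activation is the heat content of the saddle point minus that of the separated molecules, with zero-point and thermal energy counted in. For this saddle point, the value is a 24.3 kcal/mol barrier in enthalpy above the separated molecules at ωB97M-V/def2-TZVP//B3LYP-D3(BJ)/def2-SVP in the gas phase.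

The next stop is a 38.7 kcal/mol barrier in free energy (harmonic, 1 atm) above the separated molecules at ωB97M-V/def2-TZVP//B3LYP-D3(BJ)/def2-SVP in the gas phase. Treating the low modes after Grimme leads to a 39.2 kcal/mol barrier in free energy (low modes after Grimme, 1 atm) above the separated molecules at ωB97M-V/def2-TZVP//B3LYP-D3(BJ)/def2-SVP in the gas phase. The other standard state has a 36.8 kcal/mol barrier in free energy (harmonic, 1 M) above the separated molecules at ωB97M-V/def2-TZVP//B3LYP-D3(BJ)/def2-SVP in the gas phase. With both choices made, the figure is a 37.3 kcal/mol barrier in free energy (low modes after Grimme, 1 M) above the separated molecules at ωB97M-V/def2-TZVP//B3LYP-D3(BJ)/def2-SVP in the gas phase.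

Now keep the geometries and vary the method: the barrier in electronic energy above the separated molecules in the gas phase, always with the saddle point and the minima on both sides as optimised at B3LYP-D3(BJ)/def2-SVP, comes to 11.8 kcal/mol at B3LYP-D3(BJ)/def2-SVP, 12.4 kcal/mol at B3LYP-D3(BJ)/6-31G(d), 16.9 kcal/mol at M06-2X/6-311+G(d,p), 20.2 kcal/mol at PBE0-D3(BJ)/def2-TZVP and 23.5 kcal/mol at ωB97M-V/def2-TZVP.

Each of the other levels can be held against the level of the geometries. To begin, set against B3LYP-D3(BJ)/def2-SVP, B3LYP-D3(BJ)/6-31G(d)//B3LYP-D3(BJ)/def2-SVP moves the barrier, counted from the separated molecules, by 0.6 kcal/mol, which counts as about the same, both in electronic energy in the gas phase. Next, set against B3LYP-D3(BJ)/def2-SVP, M06-2X/6-311+G(d,p)//B3LYP-D3(BJ)/def2-SVP raises the barrier, counted from the separated molecules, by 5.1 kcal/mol, both in electronic energy in the gas phase. Finally, set against B3LYP-D3(BJ)/def2-SVP, PBE0-D3(BJ)/def2-TZVP//B3LYP-D3(BJ)/def2-SVP raises the barrier, counted from the separated molecules, by 8.3 kcal/mol, both in electronic energy in the gas phase.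

Solvent comes last. Going from the gas phase to a conductor-like polarizable continuum model of toluene at B3LYP-D3(BJ)/def2-SVP, in electronic energy, raises the barrier, counted from the separated molecules, by 1.3 kcal/mol. With the second model of that solvent, going from the gas phase to the SMD (solvation model based on density) continuum model of toluene at B3LYP-D3(BJ)/def2-SVP, in electronic energy, raises the barrier, counted from the separated molecules, by 1.9 kcal/mol. Going from the gas phase to a conductor-like polarizable continuum model of acetonitrile at B3LYP-D3(BJ)/def2-SVP, in electronic energy, raises the barrier, counted from the separated molecules, by 2.3 kcal/mol. Likewise, going from the gas phase to the SMD (solvation model based on density) continuum model of acetonitrile at B3LYP-D3(BJ)/def2-SVP, in electronic energy, raises the barrier, counted from the separated molecules, by 2.3 kcal/mol.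

Where does the step lead? The path ends with a reaction energy of -26.0 kcal/mol in electronic energy between the minima at the two ends of the path at ωB97M-V/def2-TZVP//B3LYP-D3(BJ)/def2-SVP in the gas phase. The geometry's own level has a reaction energy of -31.3 kcal/mol in electronic energy between the minima at the two ends of the path at B3LYP-D3(BJ)/def2-SVP in the gas phase. The two sides show a reaction energy of -32.1 kcal/mol in electronic energy between the separate, relaxed molecules of the two sides at ωB97M-V/def2-TZVP//B3LYP-D3(BJ)/def2-SVP in the gas phase.

The blind forecast of -23.0 kcal/mol for the reaction energy in electronic energy between the separate, relaxed molecules of the two sides at ωB97M-V/def2-TZVP//B3LYP-D3(BJ)/def2-SVP in the gas phase came out 9.1 kcal/mol too high.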